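`COc1c(c(OC)c[c:7]2c1nnc[c:5]2[N:3]1[CH2:1][C@H:9]([CH2:10][C@H:2]([CH2:4]1)[CH3:6])[CH3:8])OC`

I start with the ring that moves, C4-C2-C10-C9-C1-N3. `COc1c(c(OC)c[c:7]2c1nnc[c:5]2[N:3]1[CH2:1][C@H:9]([CH2:10][C@H:2]([CH2:4]1)[CH3:6])[CH3:8])OC` I see N3 bonded to C5 of the fused aromatic system, which carries methoxy groups on its far ring. Methyl groups C6 and C8 sit on C2 and C9, with C10 between those ring atoms. No bond forms or breaks: this is a piperidine ring leaving its chair. C6 on C2 is equatorial and C8 on C9 is equatorial in the starting chair. I want numbers for this motion, and I want them from one source. Behind structures and energies stands the neural network potential OrbMol v2.

The forecaster took the parent carbocycle as the baseline and treated the start as a relaxed chair. Nitrogen was thought to soften the torsions around C1 and C4 a little, with its shorter bonds to carbon and its partial flattening by the aromatic ring. The large fused aryl group on N3 was judged to sit turned out of plane, already pressed against the hydrogens on C1 and C4, and a twist form was taken to ease this only a little. The methyls were thought to push the other way, as at least one of them had to leave its outward position on the climb and meet new contacts. These effects were seen as nearly cancelling. The forecast therefore committed to a barrier near the carbocycle value and an endpoint that was a true but shallow twist minimum.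

Now I hold that forecast against the calculated path. The ring starts as a chair and finishes as a boat-like form. What does the climb cost? Barriers count from the starting minimum, as gas-phase electronic energy. I find the ring crossing a 12.3 kcal/mol barrier. The path was followed from one starting conformer. For the barrier the forecast stood at 10.5 kcal/mol, 1.8 kcal/mol too low. Where does the step end? The step ends 7.2 kcal/mol above its start. For the end minus the start the forecast stood at 5.6 kcal/mol, 1.6 kcal/mol too low. The same profile gives a barrier of 5.1 kcal/mol for the way back. The potential was trained to match ωB97M-V in def2-TZVPD. How far does the ring pucker along the way? The ring's puckering amplitude reads 0.59 Å at the top of the barrier, against 0.55 Å in the chair and 0.75 Å in the boat-like form. What happens to the bonds at N3? In the chair the sum of the three bond angles at N3 is about 350°, at the top of the barrier 350°, in the boat-like form about 345°. And how does the aromatic system turn on its bond to the ring? The twist about C5-N3 (zero when flat) measures about 50° at the top of the barrier. Where do I stop? The step ends short of the opposite chair, which was not calculated.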